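What sits on the reacting atoms, as drawn? The chloro member is the reaction `Clc1ccc(/[CH:9]=[S+:6]/[O-:1])cc1.Cl[C:3]#[CH:4]>>Clc1ccc([C@H:9]2[S:6][O:1][CH:4]=[C:3]2Cl)cc1`. On one side stands `[O-:1]/[S+:6]=[CH:9]/c1ccc(Cl)cc1`: C9 bears a hydrogen and a para-chlorophenyl ring, and S6 links C9 to O1, with the formal positive charge on S6 and the formal negative charge on O1. On the other side stands `[CH:4]#[C:3]Cl`, a triple bond between C3 and C4, with chlorine on C3 and hydrogen on C4. The trifluoromethyl member takes `[CH:4]#[C:3]C(F)(F)F` as its partner, and that is the one change: the group on C3. That atom gains a bond. C9-C3 forms, O1-C4 forms, and the ring of the product holds five atoms: C9, S6, O1, C4 and C3.

What should such a swap do? The forecaster pictured the filled orbital of the dipole meeting the empty orbital of the alkyne. The forecaster reasoned that a group pulling this empty orbital down would ease the reaction. It argued that the trifluoromethyl group would pull it down strongly. The forecaster thought that chlorine would withdraw too, and that its lone pairs would push density back into the triple bond. The forecaster expected the trifluoromethyl member to have the lower barrier and named a size for the gap between the two.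

Barriers are counted from the separated molecules; unless something else is named they are given in electronic energy, in the gas phase, at ωB97M-V/def2-TZVP//B3LYP-D3(BJ)/def2-SVP. On the direction of the effect, the blind forecast that the trifluoromethyl member would have the lower barrier holds: the barrier in electronic energy above the separated molecules at ωB97M-V/def2-TZVP//B3LYP-D3(BJ)/def2-SVP in the gas phase for the trifluoromethyl member, 14.4 kcal/mol, is lower than that for the chloro member, 19.7 kcal/mol. The blind forecast of 2.5 kcal/mol for the gap by which the trifluoromethyl member would lie below the other, both barriers taken in electronic energy above the separated molecules at ωB97M-V/def2-TZVP//B3LYP-D3(BJ)/def2-SVP in the gas phase, came out 2.8 kcal/mol too small. How far apart do the two members stand? In the calculation, the barrier in electronic energy above the separated molecules at ωB97M-V/def2-TZVP//B3LYP-D3(BJ)/def2-SVP in the gas phase of the chloro member lies 5.3 kcal/mol above that of the trifluoromethyl member.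

A barrier alone leaves the saddle point unseen, so the geometry has to be asked for. The group stands on C3. The next bond to ask about is C9-C3. How long is it at each saddle point? C9-C3 at the transition state of the trifluoromethyl member, 2.35 Å, is longer than that bond at the transition state of the chloro member, 2.29 Å. The other new bond lies at the opposite end of the triple bond, at C4, which carries only hydrogen. What of O1-C4? O1-C4 at the transition state of the trifluoromethyl member, 2.02 Å, is shorter than that bond at the transition state of the chloro member, 2.10 Å.

To say how much of each change has taken place, one needs bond orders: bond orders are Wiberg bond orders in the IAO basis, at B3LYP-D3(BJ)/def2-SVP. Within the chloro member, how do the two forming bonds stand against each other? At the transition state of the chloro member, C9-C3 and O1-C4 are about equally far along. And within the trifluoromethyl member? O1-C4 and C9-C3 are about equally far along at the transition state of the trifluoromethyl member. Where along the path do the two saddle points lie? The transition state is early in both members. Do the members part on overall progress or on evenness? The two members are about the same in the mean share of their change in bond order that the two forming bonds have made and the synchronicity, all at the transition state.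

What remains to be known is where each step ends. The reaction energy in electronic energy between the separate, relaxed molecules of the two sides at ωB97M-V/def2-TZVP//B3LYP-D3(BJ)/def2-SVP in the gas phase for the chloro member, -56.8 kcal/mol, is higher than that for the trifluoromethyl member, -59.5 kcal/mol. Does the O1-C4 distance at the transition state go along with the barrier here?

In this pair the lower barrier in electronic energy above the separated molecules at ωB97M-V/def2-TZVP//B3LYP-D3(BJ)/def2-SVP in the gas phase goes with the shorter O1-C4 distance at the transition state.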